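In the ketene `[CH2:1]=[C:5]=O`, C5 carries the carbonyl oxygen and is doubly bonded to C1, the methylene end. The partner `[H]/[O+]=[N:7]\[NH:4][O-:2]` is a chain of four heavy atoms. O2 bears a formal negative charge and sits on N4, which carries one hydrogen. N4 is joined to N7, and N7 is doubly bonded to a protonated oxygen with a formal positive charge. The drawn product `O=[C:5]1[CH2:1][N:7](O)[NH:4][O:2]1` is a five-membered ring of C5, O2, N4, N7 and C1, with the carbonyl group on C5 and a hydroxyl group on N7. Two bonds form, C5-O2 and C1-N7, and C1-C5 drops to a single bond, as does the bond from N7 to the protonated oxygen.

From the structures, the forecaster reasoned that the anionic O2 would attack the very electrophilic C5. Negative charge should pass from O2 through the ketene onto C1, and the electrophilic N7 should then close the ring there. The forecaster expected C5-O2 to be clearly further developed than C1-N7 at the transition state. C5-O2 should be well on its way to a single bond, while C1-N7 should remain long. The forecaster reasoned that stabilizing charge transfer would keep the barrier down, and that electrostatic attraction in the complex would help it.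

How far has each bond come at the saddle point, and how high does that point lie? There the reacting atoms C5, O2, N4, N7 and C1 form a ring of five atoms. The optimised structure, with a single imaginary frequency of 493i cm-1, has 1.78 Å for C5-O2 and 2.37 Å for C1-N7 at the transition state. The ring product then has a C5-O2 distance of 1.37 Å at the product end of the path and a C1-N7 distance of 1.45 Å. The blind forecast of 1.85 Å for C5-O2 at the transition state came out 0.07 Å too long, which counts as a hit. For the second new bond, the forecast of 2.35 Å for C1-N7 came out 0.02 Å too short, which counts as a hit.

Bond orders are Wiberg bond orders in the IAO basis and charges are IAO charges, at B3LYP-D3(BJ)/def2-SVP. C5-O2 stands at 43% of its change in bond order at the transition state, and C1-N7 stands at 30% of its change in bond order. The two forming bonds have made 36% of their change in bond order on average, and the transition state is early. Among the bonds present in the reactants, the calculation has C1-C5 with a bond order of 1.38 at the transition state, N4-O2 with a bond order of 1.13 and N7-N4 with a bond order of 1.35. Side by side, the bond order of C5-O2 at the transition state, 0.47, is larger than that of C1-N7, 0.30. The blind forecast that C5-O2 would be further along than C1-N7 at the transition state has the numbers leaning in its favour: they put C5-O2 ahead, though not by enough on every measure for a firm call. Along the whole route, the path has a single stage, with a synchronicity of 0.82 at the transition state.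

The height of the step comes next. Barriers are counted from the complex of the two partners; unless something else is named they are given in electronic energy, in the gas phase, at ωB97M-V/def2-TZVP//B3LYP-D3(BJ)/def2-SVP. On the geometries optimised at B3LYP-D3(BJ)/def2-SVP, the saddle point's and those of the minima on both sides, the barrier in electronic energy above the complex of the two partners in the gas phase comes to 29.3 kcal/mol at B3LYP-D3(BJ)/def2-SVP, 32.6 kcal/mol at M06-2X/def2-TZVP and 32.4 kcal/mol at ωB97M-V/def2-TZVP. The path ends in the ring product, with a reaction energy of -30.2 kcal/mol in electronic energy between the minima at the two ends of the path at ωB97M-V/def2-TZVP//B3LYP-D3(BJ)/def2-SVP in the gas phase. On the height of the climb, the blind forecast of 10.0 kcal/mol for the barrier in electronic energy above the complex of the two partners at ωB97M-V/def2-TZVP//B3LYP-D3(BJ)/def2-SVP in the gas phase came out 22.4 kcal/mol too low.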